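`C=C/[CH:3]=[N+:6](/C)[O-:7].FC(F)(F)[C:9]#[CH:1]`

The bonds change in a ring of five atoms, C3, N6, O7, C1 and C9, brought together in this reaction: `C=C/[CH:3]=[N+:6](/C)[O-:7].FC(F)(F)[C:9]#[CH:1]>>C=C[C@H:3]1[N:6](C)[O:7][CH:1]=[C:9]1C(F)(F)F`. The molecule holding C3, N6 and O7 is a nitrone. Its C3 carries one hydrogen and a vinyl group and is double-bonded to N6; N6 carries a methyl group and a formal positive charge, and O7, bound to N6 alone, carries the formal negative charge. The other molecule is a terminal alkyne with C9 and C1 at the two ends of its triple bond: C1 carries a hydrogen, and C9 carries the trifluoromethyl group. Two new bonds join the molecules. C3-C9 forms between the nitrone's carbon and the alkyne carbon with the trifluoromethyl group, and O7-C1 forms between the nitrone's oxygen and the alkyne carbon with the hydrogen. C3-N6 drops to a single bond, and C9-C1 drops to a double bond. The product is an uncharged five-membered ring whose one ring double bond lies between C9 and C1, and C3 now bears four different groups.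

43 reactions that we have computed ourselves make up a card (the numbers of one class's reactions, counted together) of this reaction's class: each is, as drawn, a 1,3-dipolar cycloaddition of a nitrone to an alkyne; all of them pair a nitrone with a terminal alkyne; for each the path counted is the one that bonds the substituted carbon of the alkyne to the carbon end of the dipole. What changes across the card's reactions: the group on the nitrone's carbon and the group on the triple bond; apart from that they are drawn alike. A barrier counts from the separated molecules; all energies are electronic, at ωB97M-V/def2-TZVP//B3LYP-D3(BJ)/def2-SVP in the gas phase. The card's median barrier is 9.8 kcal/mol, and eight of ten of its barriers lie between 7.8 kcal/mol and 16.5 kcal/mol. The card's test on itself: each member is left out in turn and given the median of the others; the mean absolute error is 2.6 kcal/mol, and 53% of the estimates lie within two kcal/mol. The other members' median gives this reaction 9.9 kcal/mol. Calculated, this reaction's barrier is 8.5 kcal/mol. Of the card's barriers eight in ten fill a range, and this one lies inside it. The estimate stands 1.4 kcal/mol too high, which is smaller than the 2.6 kcal/mol that the card errs by on the mean. At the saddle point, for C3-C9 the card's middle eight tenths run from 2.22 Å to 2.32 Å, the card's estimate is 2.25 Å, the calculated length 2.30 Å; for O7-C1 the card's middle eight tenths run from 1.95 Å to 2.09 Å, the card's estimate is 2.02 Å, the calculated length 1.96 Å.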